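How high is the barrier for the step we have on the board? Let us write it out: `N(C(=O)c1cc(cc2sc(nc12)Nc1ccc(cc1)[C@H]([N:5](C)CCC[CH2:8][Br:9])C)F)C>>Fc1cc(c2nc(Nc3ccc(cc3)[C@H]([N+:5]3([CH2:8]CCC3)C)C)sc2c1)C(=O)NC.[Br-:9]`. As drawn, the step is a displacement of bromide by an amine of the same chain, which closes a ring.

We read the structures slowly. In the reactant, N5 carries three carbon groups: a methyl group, a four-carbon chain, and a benzylic carbon that bears a methyl group of its own and the aryl ring. C8 is the terminal methylene group of the chain, and it is bonded to Br9. Three further methylene groups lie between N5 and C8. One bond forms, N5-C8, and one breaks, C8-Br9. The benzothiazole, with its fluorine and its methylamide group, holds neither reacting atom. The product has a five-membered ring and a positive formal charge on its nitrogen, and bromide stands apart as the anion.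

So what do the two reacting bonds look like at the transition state? How much has the nitrogen closed in, and how much has the bromine moved off? The breaking bond shows C8-Br9 at 1.95 Å at the reactant end. The saddle point has an N5-C8 distance of 1.99 Å and C8-Br9 at 2.52 Å at the saddle. The new bond shows N5-C8 of length 1.51 Å at the product end.

How much of each bond is present in that one structure? For our measure, Wiberg bond orders were computed with GFN2-xTB. We read an N5-C8 bond order of 0.36 at the saddle beside a C8-Br9 bond order of 0.52.

Now for the energies. Here, counting starts at the minimum at the start of the path, with gas-phase electronic energy, unless said otherwise. The neural network potential OrbMol v2 gave both geometries and energies. For this step the calculation yields a barrier that comes to 25.3 kcal/mol. A single initial conformer stands behind the barrier.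

And where do the two sides stand against each other? This step has a reaction energy of -5.0 kcal/mol from one end of the path to the other, the products lying together as an ion pair. The potential aims to copy ωB97M-V/def2-TZVPD.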